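Which bonds have to be made and broken in `CC(=O)[CH:3]=[N+:5]=[N-:7].CC[C:6](C)=[S:8]>>CC[C@@:6]1(C)[N:7]=[N:5][C@@H:3](C(C)=O)[S:8]1`, and what sits at the reacting atoms?

As drawn, from left to right, this step is a 1,3-dipolar cycloaddition of a diazo compound to a thiocarbonyl group.

Two bonds have to be made, C3-S8 and N7-C6. None is broken outright: C3-N5 drops to a single bond, and S8-C6 drops to a single bond. The diazo compound is `CC(=O)[CH:3]=[N+:5]=[N-:7]`. Its chain runs C3, N5, N7, with a formal positive charge on N5 and a formal negative charge on N7. C3 carries one hydrogen and a carbonyl group, whose carbon bears a methyl group. The thiocarbonyl partner is `CC[C:6](C)=[S:8]`. Its C6 carries a methyl group and an ethyl group beside the double bond to S8, and S8 is a terminal atom with no other neighbour. In the product `CC[C@@:6]1(C)[N:7]=[N:5][C@@H:3](C(C)=O)[S:8]1` the five ring atoms are C3, N5, N7, C6 and S8, and no formal charge remains. C3 now holds four different groups, as does C6, and the drawing fixes the configuration at each.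

One level serves throughout, B3LYP-D3(BJ)/def2-SVP, and the energies are electronic; the geometries are those optimised in the gas phase, and a solvent model enters by single-point energies on them; as its zero a barrier has the separated molecules. This step's barrier is 5.1 kcal/mol in the gas phase and 7.5 kcal/mol in a conductor-like polarizable continuum model of acetonitrile: the change of medium shifts the barrier by +2.4 kcal/mol. In the class as counted, 46 steps, this change of medium moves the barrier by +1.8 kcal/mol in the median; +0.8 kcal/mol to +2.6 kcal/mol covers eight of ten steps; this step, itself counted, lies within that span. Should a further step of the class come up, the barrier in the gas phase plus 1.8 kcal/mol serves as the estimate of the one in the conductor-like model of acetonitrile; the margin that goes with the estimate is 1.0 kcal/mol, the span's greatest distance from the median; no error of a continuum model is in that margin, only the spread of the shift; more than half of the median shift is margin here (1.0 kcal/mol of 1.8 kcal/mol): the direction carries to a further step, the size much less so. Worked through for this step, 5.1 kcal/mol plus 1.8 kcal/mol equals 6.9 kcal/mol; in the conductor-like model of acetonitrile the calculation finds 7.5 kcal/mol; the two lie 0.6 kcal/mol apart, inside the margin; had nothing been added, 2.4 kcal/mol would lie between the two.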